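At the reactant end of the path stands `Fc1ccccc1C[SH+][SiH2-]`, and the step as drawn is `Fc1ccccc1C[S@@H+:5][SiH2-:7]>>Fc1ccccc1C[S:5][SiH3:7]`. As drawn, from left to right, this step is a shift of a hydrogen from sulfur to silicon in the Lewis adduct of a silylene with a single thiol molecule, the second half of the insertion into the S-H bond, computed in the gas phase.

The reactant consists of a six-membered carbon ring with two neighbouring substituents: a fluorine on one ring carbon and, on the next, a methylene group that leads to S5. Ring and methylene group are drawn alike on both sides of the arrow, and they carry no labels. S5 has three neighbours in the reactant: the methylene carbon, H5 and Si7. It bears the formal positive charge. Si7 bears the formal negative charge and also has three neighbours: S5 and two hydrogens that carry no labels. In the product, S5 has two neighbours, the methylene carbon and Si7, and Si7 has four, S5 and three hydrogens, one of which is the former H5. Both formal charges are gone from the drawing. S5 and Si7 are joined on both sides of the arrow. The drawn change therefore concerns one atom, H5: the S5-H5 bond breaks and the Si7-H5 bond forms.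

Two kinds of number describe the passage of H5 from S5 to Si7, bond orders and energies. Bond orders are Wiberg bond orders in the IAO basis. What follows is electronic energy at B3LYP-D3(BJ)/def2-SVP in the gas phase, with each barrier counted from the minimum at the reactant end of the path, wherever nothing else is named.

The two contacts of H5, to Si7 and to S5, are the quantities to look at. The point at 9% of the stretch of the path in which the bonds change has an electronic energy at B3LYP-D3(BJ)/def2-SVP in the gas phase of 10.3 kcal/mol above the minimum at the reactant end of the path, with 2.23 Å for Si7-H5 (bond order 0.07), 1.37 Å for S5-H5 (0.89).

Where along the path does the transition state lie? The transition state lies at 62% of the stretch of the path in which the bonds change. How high does it stand? In the calculation, the climb to the transition state is a 14.7 kcal/mol barrier above the minimum at the reactant end of the path, in electronic energy at B3LYP-D3(BJ)/def2-SVP in the gas phase. Beside it stands an 18.6 kcal/mol barrier above the minimum at the reactant end of the path, in electronic energy at ωB97M-V/def2-TZVP//B3LYP-D3(BJ)/def2-SVP in the gas phase.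

What are the two contacts of H5 at the transition state? The point at 62% of the stretch of the path in which the bonds change has an electronic energy at B3LYP-D3(BJ)/def2-SVP in the gas phase of 14.7 kcal/mol above the minimum at the reactant end of the path, with 1.66 Å for Si7-H5 (bond order 0.54), 1.63 Å for S5-H5 (0.43). Is this transition state early, central or late? Early or late is judged here by the bond orders: on average the two forming and breaking bonds have come 58% of their way at the transition state (early under 40%, late over 60%), which makes it central; the place on the way, in per cent of the stretch, is a second measure. Along the path the bonds change in one stage.

The bonds to look at now are Si7-H5 and S5-H5. The point at 74% of the stretch of the path in which the bonds change has an electronic energy at B3LYP-D3(BJ)/def2-SVP in the gas phase of 13.9 kcal/mol above the minimum at the reactant end of the path, with 1.58 Å for Si7-H5 (bond order 0.68), 1.76 Å for S5-H5 (0.29). From the point at 74% of that stretch the energy has 59.4 kcal/mol yet to fall to the minimum at the product end of the path. The calculation gives a reaction energy of -45.5 kcal/mol between the minima at the two ends of the path, in electronic energy at B3LYP-D3(BJ)/def2-SVP in the gas phase.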